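Let us start with what sits where on the board. In `C1CC1[N+:1](=[CH2:2])[O-:8]` the nitrogen N1 carries a cyclopropyl group. The carbon C2 is a bare methylene end, double-bonded to N1, and O8 is bonded to N1 and bears the formal negative charge, with the formal positive charge on N1. In `C[C:3](C)=[CH2:7]` the double bond runs between C3 and C7. C3 carries two methyl groups and C7 carries only hydrogens. So we have two reacting ends on each partner, and two ways to pair them.

Here is one pairing: `C1CC1[N+:1](=[CH2:2])[O-:8].C[C:3](C)=[CH2:7]>>C[C:3]1(C)[CH2:2][N:1](C2CC2)[O:8][CH2:7]1`. We call it the substituted carbon at carbon path. C2-C3 forms and O8-C7 forms, which gives `CC1(C)CON(C2CC2)C1`. The other pairing swaps the alkene ends: `C1CC1[N+:1](=[CH2:2])[O-:8].C[C:3](C)=[CH2:7]>>C[C:3]1(C)[O:8][N:1](C2CC2)[CH2:2][CH2:7]1`. We call it the substituted carbon at oxygen path. Here C2-C7 forms and O8-C3 forms, which gives `C[C:3]1(C)[CH2:7][CH2:2][N:1](C2CC2)[O:8]1`. On both paths C2-N1 drops to a single bond, and the bond between C3 and C7 drops to a single bond. Each product is a ring of five atoms with N1 bonded to O8. On either path the reacting atoms form a ring of five atoms at the transition state.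

What would one expect from these structures alone? The forecaster reasoned that O8 would bond to the alkene carbon bearing the substituents. It expected that C3 would take on positive character at the transition state. It thought that the two methyl groups would stabilize that character. The forecaster argued that bonding C3 to O8 would keep those methyl groups away from the C2 end of the dipole. The forecaster reasoned that joining C2 to C3 would bring them into contact with C2 and with the cyclopropyl group next to it. The forecaster expected that the substituted carbon at oxygen path would have the lower barrier. It also guessed a size for the gap between the two barriers, with both new bonds expected to form in a fairly concerted fashion.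

What follows is electronic energy at ωB97M-V/def2-TZVP on geometries from B3LYP-D3(BJ)/def2-SVP in the gas phase, with each barrier counted from the separated molecules, wherever nothing else is named. Now the barriers themselves: the blind forecast that the substituted carbon at oxygen path would have the lower barrier holds: the barrier in electronic energy above the separated molecules at ωB97M-V/def2-TZVP//B3LYP-D3(BJ)/def2-SVP in the gas phase on the substituted carbon at carbon path, 17.9 kcal/mol, is higher than that on the substituted carbon at oxygen path, 16.0 kcal/mol. The blind forecast of 3.0 kcal/mol for the gap by which the substituted carbon at oxygen path would lie below the other, both barriers taken in electronic energy above the separated molecules at ωB97M-V/def2-TZVP//B3LYP-D3(BJ)/def2-SVP in the gas phase, came out 1.1 kcal/mol too large, which counts as a hit.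

The substituted carbon at oxygen path is favoured over the substituted carbon at carbon path, of the paths computed. In the calculation, the barrier in electronic energy above the separated molecules at ωB97M-V/def2-TZVP//B3LYP-D3(BJ)/def2-SVP in the gas phase of the substituted carbon at oxygen path lies 1.9 kcal/mol below that of the substituted carbon at carbon path.

Now we can walk each path to its saddle point and ask what sets the two transition states apart. Bond orders are Wiberg bond orders in the IAO basis and charges are IAO charges, at B3LYP-D3(BJ)/def2-SVP. How far have C2-C3 and O8-C7 come? The two forming bonds have made 42% of their change in bond order on average at the transition state of the substituted carbon at carbon path, and the transition state of the substituted carbon at carbon path is central. And C2-C7 and O8-C3 on the other path? The two forming bonds have made 36% of their change in bond order on average at the transition state of the substituted carbon at oxygen path, and the transition state of the substituted carbon at oxygen path is early.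

Next come the charges, beginning with the atom that bonds to a different alkene carbon on each path: the charge on O8 at the transition state of the substituted carbon at oxygen path, -0.46 e, is more negative than that at the transition state of the substituted carbon at carbon path, -0.43 e. We turn to the alkene carbons themselves. The transition state of the substituted carbon at carbon path has a charge of 0.00 e on C3 at the transition state of the substituted carbon at carbon path and a charge of -0.23 e on C7. The transition state of the other path has a charge of 0.10 e on C3 at the transition state of the substituted carbon at oxygen path and a charge of -0.33 e on C7. The two paths are about the same in the charge on C2 and the synchronicity, all at the transition state.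

Turning from the saddle points to the two products, the reaction energy in electronic energy between the separate, relaxed molecules of the two sides at ωB97M-V/def2-TZVP//B3LYP-D3(BJ)/def2-SVP in the gas phase on the substituted carbon at oxygen path, -37.4 kcal/mol, is lower than that on the substituted carbon at carbon path, -31.5 kcal/mol. One further pair of barriers belongs on the board: the barrier in electronic energy above the separated molecules at B3LYP-D3(BJ)/def2-SVP in the gas phase on the substituted carbon at oxygen path, 11.2 kcal/mol, is lower than that on the substituted carbon at carbon path, 12.7 kcal/mol.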